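`[CH:5]#[N+:4][S-:8].C/[N:6]=[CH:9]/CC(F)F`

Exam question: what does a trifluoromethyl group on C5 do to the barrier of this ring closure, and what differs at the transition state?

The single change sits on C5: the hydrogen of `C#[N+][S-]` gives way to the trifluoromethyl group in `FC(F)(F)C#[N+][S-]`. Each of the two meets the same partner, `C/N=C/CC(F)F`, and the reaction of the hydrogen member is `[CH:5]#[N+:4][S-:8].C/[N:6]=[CH:9]/CC(F)F>>C[N:6]1[CH:5]=[N:4][S:8][C@H:9]1CC(F)F`. Two bonds form, C5-N6 and S8-C9, and a ring closes through N4. The varied group stands on C5, an atom that gains a bond. S8 sits two bonds from C5, with N4 between them. Three things are open. How high is each barrier? How far has each new bond come at the transition state? What charge sits on the reacting atoms?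

For the energies, unless the sentence names something else, read every energy as electronic energy at ωB97M-V/def2-TZVP on geometries from B3LYP-D3(BJ)/def2-SVP in the gas phase and every barrier as measured from the separated molecules. In the calculation, from the hydrogen member to the trifluoromethyl member the barrier in electronic energy above the separated molecules at ωB97M-V/def2-TZVP//B3LYP-D3(BJ)/def2-SVP in the gas phase goes down by 5.4 kcal/mol, from 3.3 kcal/mol to -2.1 kcal/mol.

Now the transition state of each member. The charges are IAO charges and the bond orders are of Wiberg's kind, in the IAO basis, at B3LYP-D3(BJ)/def2-SVP. The transition state is early in both members. The change was made at C5, and the bond to ask about next is the one that C5 gains. How far has C5-N6 come, and what charge does C9 carry? The two members are about the same in the share of its change in bond order that C5-N6 has made and the charge on C9, all at the transition state. Then S8-C9, the other new bond: how far has it come in each member? The share of its change in bond order that S8-C9 has made at the transition state of the trifluoromethyl member, 8%, is smaller than that at the transition state of the hydrogen member, 17%.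

The charges on the other reacting atoms come next. At C5, the atom that carries the group, the charge on C5 at the transition state of the hydrogen member, -0.01 e, is more negative than that at the transition state of the trifluoromethyl member, 0.07 e. At S8, the charge on S8 at the transition state of the trifluoromethyl member, -0.11 e, is more negative than that at the transition state of the hydrogen member, -0.08 e. Where does each step end? Both end in the closed ring, and in the computed energies of the two sides the reaction energy in electronic energy between the separate, relaxed molecules of the two sides at ωB97M-V/def2-TZVP//B3LYP-D3(BJ)/def2-SVP in the gas phase for the hydrogen member, -50.6 kcal/mol, is higher than that for the trifluoromethyl member, -55.8 kcal/mol.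

One atom remains: N6, the nitrogen that carries the methyl group and bonds to C5. At N6, the charge on N6 at the transition state of the hydrogen member, -0.25 e, is more negative than that at the transition state of the trifluoromethyl member, -0.19 e. Does the charge on N6 at the transition state go along with the barrier in this pair?

In this pair the lower barrier in electronic energy above the separated molecules at ωB97M-V/def2-TZVP//B3LYP-D3(BJ)/def2-SVP in the gas phase goes with the less negative charge on N6 at the transition state.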